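In the step `CC(=O)[N-:4]/[N+:7](C)=[N:2]/C.CO[C:3](C)=[CH2:8]>>CO[C@:3]1(C)[N:4](C(C)=O)[N:7](C)[N:2](C)[CH2:8]1`, N4 bears an acetyl group, N7 and N2 each bear a methyl group, C3 bears a methoxy group and a methyl group, and C8 is a methylene end. As drawn, N4 carries the formal negative charge and N7 the formal positive charge. N2-C8 forms, N4-C3 forms, N2-N7 drops to a single bond and C8-C3 drops to a single bond. The product as drawn holds a five-membered ring. The step drawn here, read from left to right, is a 1,3-dipolar cycloaddition of an azimine to an alkene.

From these groups one would expect a good electronic match between dipole and alkene. The acetyl group should lower the accepting orbital of the dipole, and the methoxy group should raise the donating orbital of the alkene. The forecaster pictured azimines as high-energy dipoles. It expected the barrier to rest on that energy and on the match. For the reaction energy, the forecaster reasoned that two strong carbon-nitrogen sigma bonds would replace one carbon-carbon pi bond and the delocalization of a charge-separated dipole. It expected the weak nitrogen-nitrogen single bonds and the eclipsing in the ring to cost some stability. It concluded that the balance should lie downhill.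

Turning to the calculation, the level is ωB97M-V/def2-TZVP//B3LYP-D3(BJ)/def2-SVP in the gas phase and the energies are given in electronic energy, unless something else is named; a barrier is counted from the separated molecules. The exo transition state stands at a barrier of 17.3 kcal/mol in electronic energy above the separated molecules at ωB97M-V/def2-TZVP//B3LYP-D3(BJ)/def2-SVP in the gas phase. Endo and exo go by the alkene's methyl group here, and not by its ether group. The blind forecast of 14.0 kcal/mol for the barrier in electronic energy above the separated molecules at ωB97M-V/def2-TZVP//B3LYP-D3(BJ)/def2-SVP in the gas phase came out 3.3 kcal/mol too low.

Zero-point energy comes next, with a barrier of 18.8 kcal/mol in electronic energy with zero-point energy above the separated molecules at ωB97M-V/def2-TZVP//B3LYP-D3(BJ)/def2-SVP in the gas phase. Enthalpy brings a barrier of 18.0 kcal/mol in enthalpy above the separated molecules at ωB97M-V/def2-TZVP//B3LYP-D3(BJ)/def2-SVP in the gas phase. The step to free energy gives a barrier of 33.2 kcal/mol in free energy (harmonic, 1 atm) above the separated molecules at ωB97M-V/def2-TZVP//B3LYP-D3(BJ)/def2-SVP in the gas phase. The treatment of the low modes then gives a barrier of 33.1 kcal/mol in free energy (low modes after Grimme, 1 atm) above the separated molecules at ωB97M-V/def2-TZVP//B3LYP-D3(BJ)/def2-SVP in the gas phase.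

The standard state of a free energy for dissolved molecules is the reference concentration at which each species is taken to stand. On the molar reference, the harmonic treatment gives a barrier of 31.3 kcal/mol in free energy (harmonic, 1 M) above the separated molecules at ωB97M-V/def2-TZVP//B3LYP-D3(BJ)/def2-SVP in the gas phase. The low-mode treatment on that reference gives a barrier of 31.2 kcal/mol in free energy (low modes after Grimme, 1 M) above the separated molecules at ωB97M-V/def2-TZVP//B3LYP-D3(BJ)/def2-SVP in the gas phase.

Now to where the step leads. The path closes with a reaction energy in electronic energy between the minima at the two ends of the path at ωB97M-V/def2-TZVP//B3LYP-D3(BJ)/def2-SVP in the gas phase that comes to -29.9 kcal/mol. The same two ends show a reaction energy in electronic energy between the minima at the two ends of the path at B3LYP-D3(BJ)/def2-SVP in the gas phase that comes to -23.7 kcal/mol. The calculation also gives a reaction energy in electronic energy between the separate, relaxed molecules of the two sides at ωB97M-V/def2-TZVP//B3LYP-D3(BJ)/def2-SVP in the gas phase that comes to -45.1 kcal/mol. The blind forecast of -28.0 kcal/mol for the reaction energy in electronic energy between the separate, relaxed molecules of the two sides at ωB97M-V/def2-TZVP//B3LYP-D3(BJ)/def2-SVP in the gas phase came out 17.1 kcal/mol too high.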